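I take the structures as they stand: `C[C@]12[C@@H](C[C@](C)([C@@H](O)[C@@H]([C@]3([C@H]1[C@@H](CC3)O)CC[C@H]2C)C)[CH:5]=[CH2:8])OC(=O)C.C1CCCC([C:4]#[N+:7][O-:3])C1>>C[C@@]12[C@H](C)CC[C@]3(CC[C@H]([C@H]31)O)[C@@H](C)[C@H](O)[C@@](C)(C[C@H]2OC(=O)C)[C@H:5]1[CH2:8][C:4](=[N:7][O:3]1)C1CCCCC1`. The forecaster thought that this alkene should offer no strong electronic push or pull, because only an alkyl quaternary centre would be attached. The forecaster was given the structures, the bonds that change, the method and the questions, and no number.

As drawn, the step is a cycloaddition of a nitrile oxide to a terminal alkene.

I commit to the drawing. The nitrile oxide carbon is C4, its nitrogen is N7 and its oxygen is O3. The vinyl group has C5 on the quaternary ring carbon and C8 as its terminal methylene end. Two bonds form, C8-C4 and C5-O3. C8-C5 turns into a single bond, and the C4-N7 triple bond turns into a double bond. The product carries a new five-membered ring.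

Now the height. The forecaster reasoned that the nitrile oxide would have to bend at C4 and N7 to reach the transition state. It thought that this distortion would be the main cost. The forecaster pictured the partners held in contact through a substrate hydroxyl group and the large polycyclic framework. It reasoned that part of this stabilisation would be lost at the transition state. It concluded that counting from that contact should raise the barrier somewhat.

Next, the geometry. The forecaster assumed an early transition state with both forming bonds long. It thought that the substituted surroundings of C5 should keep O3 farther away. It expected C8-C4 to be the shorter contact, at the open terminus. It expected C5-O3 to be clearly longer.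

I turn to the calculation.

The origin of geometries and energies is the neural network potential OrbMol v2. The potential mimics ωB97M-V/def2-TZVPD. Geometries and energies both carry a correction from a small network trained on related steps at the potential's target DFT level. Gas-phase electronic energy is meant, measured from the partners' complex.

I ask how high. The calculation yields a barrier that comes to 22.8 kcal/mol. The blind forecast of 15.0 kcal/mol for the barrier lies 7.8 kcal/mol under the calculated value. Only one starting conformer and arrangement of the partners was followed.

I note the energy balance too: the step has a -41.7 kcal/mol reaction energy from one end of the path to the other.

Now the saddle point itself. Wiberg bond orders and charges are from GFN2-xTB. I look at the partners' own bonds and find a bond order of 1.69 for C8-C5 at the transition state, a bond order of 2.13 for C4-N7 and a bond order of 1.35 for N7-O3.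

Next, the two molecules. The substrate has given up electron density at the transition state, and the cyclohexyl nitrile oxide has taken up electron density at the saddle point.

I take the carbon-carbon contact. The computed structure shows C8-C4 at 2.17 Å at the saddle point. The forecast of 2.20 Å for C8-C4 is 0.03 Å longer than the calculated value. That same contact has a bond order of 0.27 for C8-C4. In the product I find C8-C4 measuring 1.50 Å at the product end of the path.

One contact remains, the carbon-oxygen one. In the product I find C5-O3 at 1.44 Å at the path's end. At the transition state I find a bond order of 0.18 for C5-O3 at the saddle point. The geometry there has C5-O3 at 2.33 Å at the saddle. The forecast of 2.42 Å for C5-O3 is 0.09 Å longer than the calculated value.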